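Step to keep straight: `C[O:8][C:1]Cl.C[SiH:3](C)C1CC1>>C[O:8][C@H:1](Cl)[Si:3](C)(C)C1CC1`. Bonds: C1-Si3 forms, C1-H3 forms, Si3-H3 breaks. So two new bonds land on one carbon, and one bond at silicon is lost.

The step drawn here, read from left to right, is an insertion of a singlet carbene into the Si-H bond of a hydrosilane.

Reading the left side: C1 carries just two substituents, the oxygen O8 with its methyl group and a chlorine. Si3 carries two methyl groups, a cyclopropyl group and H3. On the right, `C[O:8][C@H:1](Cl)[Si:3](C)(C)C1CC1` has C1 bonded to O8, chlorine, Si3 and the former H3.

Open questions for myself: how high is the saddle point of this step? How much does that number move with the kind of energy, with the level, with the medium?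

Convention first: energies are given in electronic energy at ωB97M-V/def2-TZVP//B3LYP-D3(BJ)/def2-SVP in the gas phase and a barrier is counted from the separated molecules, unless something else is named. The climb comes out as an 8.0 kcal/mol barrier at ωB97M-V/def2-TZVP//B3LYP-D3(BJ)/def2-SVP in the gas phase, in electronic energy, above the separated molecules.

Now walk through the kinds of energy. With zero-point energy included, the calculation has an 8.6 kcal/mol barrier at ωB97M-V/def2-TZVP//B3LYP-D3(BJ)/def2-SVP in the gas phase, in electronic energy with zero-point energy, above the separated molecules. The enthalpy of activation is the enthalpy difference between the saddle point and the separated molecules, with zero-point and thermal energy added to the electronic energy on each side. For this step, the enthalpy picture is an 8.3 kcal/mol barrier at ωB97M-V/def2-TZVP//B3LYP-D3(BJ)/def2-SVP in the gas phase, in enthalpy, above the separated molecules. Moving to free energy with the harmonic treatment, the step shows a 21.2 kcal/mol barrier at ωB97M-V/def2-TZVP//B3LYP-D3(BJ)/def2-SVP in the gas phase, in free energy (harmonic, 1 atm), above the separated molecules. Treating the low modes after Grimme gives a 21.9 kcal/mol barrier at ωB97M-V/def2-TZVP//B3LYP-D3(BJ)/def2-SVP in the gas phase, in free energy (low modes after Grimme, 1 atm), above the separated molecules. Switching the standard state on the harmonic value gives a 19.3 kcal/mol barrier at ωB97M-V/def2-TZVP//B3LYP-D3(BJ)/def2-SVP in the gas phase, in free energy (harmonic, 1 M), above the separated molecules. The same switch on the Grimme value gives a 20.0 kcal/mol barrier at ωB97M-V/def2-TZVP//B3LYP-D3(BJ)/def2-SVP in the gas phase, in free energy (low modes after Grimme, 1 M), above the separated molecules.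

Next, the same geometries under other levels. Keeping the structures of the saddle point and of the minima on both sides as B3LYP-D3(BJ)/def2-SVP gave them, the barrier in electronic energy above the separated molecules in the gas phase is 5.5 kcal/mol at B3LYP-D3(BJ)/def2-SVP, 2.2 kcal/mol at PBE0-D3(BJ)/def2-SVP, 8.9 kcal/mol at ωB97X-D/6-311+G(d,p), 9.2 kcal/mol at ωB97X-D/def2-TZVP and 8.0 kcal/mol at ωB97M-V/def2-TZVP. Shift by shift, set against B3LYP-D3(BJ)/def2-SVP, PBE0-D3(BJ)/def2-SVP//B3LYP-D3(BJ)/def2-SVP lowers the barrier, counted from the separated molecules, by 3.3 kcal/mol; both barriers are in electronic energy in the gas phase. Next, set against B3LYP-D3(BJ)/def2-SVP, ωB97X-D/6-311+G(d,p)//B3LYP-D3(BJ)/def2-SVP raises the barrier, counted from the separated molecules, by 3.4 kcal/mol; both barriers are in electronic energy in the gas phase. Then set against B3LYP-D3(BJ)/def2-SVP, ωB97X-D/def2-TZVP//B3LYP-D3(BJ)/def2-SVP raises the barrier, counted from the separated molecules, by 3.7 kcal/mol; both barriers are in electronic energy in the gas phase.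

Four continuum media remain. First, at B3LYP-D3(BJ)/def2-SVP, in electronic energy, a conductor-like polarizable continuum model of acetonitrile in place of the gas phase raises the barrier, counted from the separated molecules, by 3.1 kcal/mol. Second, at B3LYP-D3(BJ)/def2-SVP, in electronic energy, the SMD (solvation model based on density) continuum model of acetonitrile in place of the gas phase raises the barrier, counted from the separated molecules, by 1.8 kcal/mol. Third, at B3LYP-D3(BJ)/def2-SVP, in electronic energy, a conductor-like polarizable continuum model of toluene in place of the gas phase raises the barrier, counted from the separated molecules, by 1.7 kcal/mol. Fourth, at B3LYP-D3(BJ)/def2-SVP, in electronic energy, the SMD (solvation model based on density) continuum model of toluene in place of the gas phase moves the barrier, counted from the separated molecules, by 0.1 kcal/mol: the two values count as about the same.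

Last question: where does the step lead? The step shows a reaction energy of -59.7 kcal/mol at B3LYP-D3(BJ)/def2-SVP in the gas phase, in electronic energy, between the minima at the two ends of the path. The step has a reaction energy of -59.1 kcal/mol at ωB97M-V/def2-TZVP//B3LYP-D3(BJ)/def2-SVP in the gas phase, in electronic energy, between the minima at the two ends of the path.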